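A: The structures come first: `Cc1n[c:2]([CH2:3]N(Cc2ccc(cc2)OC)S(c2ccc(C(O)=O)cc2)(=O)=O)sc1.C1([N:7](C(c2c1cccc2)=O)[O:8])=O>>O=S(=O)(c1ccc(C(O)=O)cc1)N(Cc1ccc(OC)cc1)[CH:3][c:2]1scc(n1)C.c1c2c(C(=O)[N:7](C2=O)[OH:8])ccc1`. The forecaster reasoned that the new radical at C3 would be stabilised by delocalisation into the ring through C2.

B: What did it make of the nitrogen on C3?

A: It expected the lone pair of that nitrogen to give only partial help. The forecaster argued that the sulfonyl group would draw density from the lone pair.

B: Name the step for me.

A: As drawn, the step is a hydrogen atom transfer to the phthalimide N-oxyl radical.

B: What did the forecaster weigh for the energy?

A: The forecaster judged the bond at C3 to be noticeably weaker than an ordinary benzylic one. It thought the new H3-O8 bond would be fairly strong for this class of radical. It expected a mildly exothermic step on those two counts.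

B: And the free energy terms?

A: The forecaster reasoned that most of the entropy penalty for association would drop away. A stiffer transition state should cost some free energy. The lost stretching zero-point energy should offset part of that. From these terms the forecaster inferred its free energy barrier.

B: What look did it give the transition state?

A: The forecaster pictured a nearly linear transfer of H3 in a transition state close to central. It expected the slight exothermicity to shift that a little toward the reactant side. The forecaster assumed that oxygen-hydrogen distances would run shorter than carbon-hydrogen ones, so C3-H3 should be stretched beyond H3-O8.

B: Now the calculation. What is the setting?

A: Gas-phase free energy (298 K and 1 atm, low modes after Grimme) is meant, counted from the partners' complex. Energies and structures were taken from the neural network potential OrbMol v2. The potential stands in for ωB97M-V/def2-TZVPD. The electronic energies were corrected by a small network taught on related steps at the potential's target DFT level.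

B: What does the step cost overall?

A: For the step as a whole the calculation yields an energy of reaction of 2.6 kcal/mol from one end of the path to the other, where the products stay together as one complex. That is uphill, so at this level, counted from complex to complex, the guess of a mildly exothermic step does not hold.

B: How high does the barrier lie?

A: The computation shows a barrier that comes to 21.6 kcal/mol. The blind forecast of 13.0 kcal/mol for the barrier lies 8.6 kcal/mol under the calculated value. The start is one located arrangement of the partners, in one conformer, which need not be the lowest.

B: Which lengths change beside the two bonds to H3?

A: On the carbon side the structures have C3-C2 of length 1.50 Å at the reactant end of the path, then C3-C2 measuring 1.47 Å at the saddle, then C3-C2 measuring 1.40 Å at the product end. On the oxyl side they have N7-O8 of length 1.25 Å at the path's start, then N7-O8 measuring 1.32 Å at the saddle, then N7-O8 measuring 1.37 Å at the path's end.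

B: And the bond that breaks?

A: The reactant has C3-H3 at 1.09 Å at the path's start, and the computed saddle point shows C3-H3 at 1.29 Å in the transition state. The guess of 1.30 Å for C3-H3 is 0.01 Å longer than the calculated value.

B: The bond that forms?

A: The product has H3-O8 measuring 0.97 Å at the product end of the path, and the saddle point has H3-O8 measuring 1.27 Å in the transition structure. The forecast of 1.24 Å for H3-O8 is 0.03 Å shorter than the calculated value. The thermal terms stem from the uncorrected potential.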